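`C[C:3]1=[CH:5][CH:4]=[CH:9]C1.FC[CH:1]=[O:8]`

How does the group on C3 of a cyclopentadiene bear on the barrier of its addition to an aldehyde, and which other quantity changes along with that barrier?

In the methyl member the diene is `C[C:3]1=[CH:5][CH:4]=[CH:9]C1`. C3 bears the methyl group, C9 at the opposite end of the diene bears hydrogen, and a ring methylene links these two carbons. The aldehyde, shared by all four members, is `FC[CH:1]=[O:8]`. Its carbonyl carbon C1 bears hydrogen and a fluoromethyl group, and O8 is the carbonyl oxygen. The reaction as drawn is `C[C:3]1=[CH:5][CH:4]=[CH:9]C1.FC[CH:1]=[O:8]>>C[C@@:3]12C[C@@H:9]([CH:4]=[CH:5]1)[C@H:1](CF)[O:8]2`. Two bonds form, C9-C1 and C3-O8. O8 lands on the carbon that bears the varied group, and C1 lands on the unsubstituted terminus. C1-O8 drops to a single bond, C4-C5 rises to a double bond, and C9-C4 and C5-C3 drop to single bonds. In every member the reacting atoms C3, C5, C4, C9, C1 and O8 form a ring of six atoms. The product of the methyl member, `C[C@:3]12[CH:5]=[CH:4][C@H:9](C1)[C@H:1](CF)[O:8]2`, is a bridged bicyclic ether in which C3 is a quaternary carbon.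

What differs is the group on C3, and that group stands directly on a reacting atom. Beside the methyl member the series holds the methoxycarbonyl member `COC(=O)[C:3]1=[CH:5][CH:4]=[CH:9]C1`, the ethyl member `CC[C:3]1=[CH:5][CH:4]=[CH:9]C1` and the methoxy member `CO[C:3]1=[CH:5][CH:4]=[CH:9]C1`. Sorted by the atom bound to C3, the methyl and ethyl members attach through a saturated carbon, the methoxycarbonyl member through a carbonyl carbon, and the methoxy member through an oxygen.

The forecaster reasoned that the aldehyde was the electron-poor partner and that the diene's power to donate electron density would govern the reaction. The forecaster judged the methoxy group to be the strongest donor of the set and expected the lowest barrier there. Methyl and ethyl should be weak donors lying close together. The forecaster argued that the extra carbon of the ethyl group would hinder the forming carbon-oxygen bond and would place that member just above the methyl member. The methoxycarbonyl group was thought to pull density out of the diene, and the forecaster expected the highest barrier there. The forecaster judged that the barriers would rise from methoxy through methyl and ethyl to methoxycarbonyl.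

Unless the sentence names something else, read every energy as electronic energy at ωB97M-V/def2-TZVP on geometries from B3LYP-D3(BJ)/def2-SVP in the gas phase and every barrier as measured from the separated molecules. The members are compared by their exo transition states, and the endo ones are left out.

Now the barriers themselves. The blind forecast that the barriers would rise in the order the methoxy member, the methyl member, the ethyl member and the methoxycarbonyl member holds as far as the calculation tells them apart: in rising order of the barrier in electronic energy above the separated molecules at ωB97M-V/def2-TZVP//B3LYP-D3(BJ)/def2-SVP in the gas phase: the methoxy member, 11.5 kcal/mol; the methyl member, 14.7 kcal/mol, and the ethyl member, 15.0 kcal/mol, about the same; the methoxycarbonyl member, 20.6 kcal/mol. The calculation finds a range of 9.1 kcal/mol between the lowest and the highest value of the barrier in electronic energy above the separated molecules at ωB97M-V/def2-TZVP//B3LYP-D3(BJ)/def2-SVP in the gas phase in the series.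

Which quantity changes from member to member beside the barrier? The first candidate is the reaction energy. In rising order of the reaction energy in electronic energy between the separate, relaxed molecules of the two sides at ωB97M-V/def2-TZVP//B3LYP-D3(BJ)/def2-SVP in the gas phase: the ethyl member, -17.0 kcal/mol, and the methoxy member, -16.8 kcal/mol, and the methyl member, -16.5 kcal/mol, about the same; the methoxycarbonyl member, -9.3 kcal/mol.

The second candidate is the state of the two new bonds at the transition state. By bond order is meant the Wiberg bond order in the IAO basis, at B3LYP-D3(BJ)/def2-SVP. At the oxygen end of the ring, in rising order of the share of its change in bond order that C3-O8 has made at the transition state: the methoxy member, 23%; the ethyl member, 30%, and the methyl member, 30%, and the methoxycarbonyl member, 33%, about the same. At the carbon end, C9-C1 has covered 55% of the way to its product bond order at the transition state of the methoxy member, and C9-C1 has covered 55% of the way to its product bond order at the transition state of the methyl member. For the remaining two, C9-C1 has covered 54% of the way to its product bond order at the transition state of the ethyl member, and C9-C1 has covered 58% of the way to its product bond order at the transition state of the methoxycarbonyl member. Placed on the path, the transition state of the methoxy member is early, and the transition state of the methyl member is central. The transition state of the ethyl member is central, and the transition state of the methoxycarbonyl member is central.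

The third candidate is the distances between the reacting atoms. The optimised structures have lengths of 1.92 Å for C9-C1 and 2.26 Å for C3-O8 at the transition state of the methoxy member, beside lengths of 1.93 Å for C9-C1 and 2.18 Å for C3-O8 at the transition state of the methyl member. The remaining pair has lengths of 1.94 Å for C9-C1 and 2.16 Å for C3-O8 at the transition state of the ethyl member, beside lengths of 1.90 Å for C9-C1 and 2.13 Å for C3-O8 at the transition state of the methoxycarbonyl member.

Does the C3-O8 distance at the transition state go along with the barrier?

Among the four members, in every pair that differs in both, the lower barrier in electronic energy above the separated molecules at ωB97M-V/def2-TZVP//B3LYP-D3(BJ)/def2-SVP in the gas phase goes with the longer C3-O8 distance at the transition state; in one further pair the barrier differs though that distance does not.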